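On seeing `CC(C)(C)[C@@H:4]1[CH:7]=[CH:9][CH2:2][C:8](=O)[O:6]1>>CC(C)(C)/[CH:4]=[CH:7]\[CH:9]=[CH2:2].O=[C:8]=[O:6]`, the forecaster judged that the loss of carbon dioxide from this ring would be sluggish. The step drawn here, read from left to right, is a retro-hetero-Diels-Alder loss of carbon dioxide from a 3,6-dihydro-2-pyranone to a diene. The ring of the reactant has six atoms: C4, C7, C9, C2, C8 and O6. The tert-butyl group stands on C4, C8 carries the exocyclic carbonyl oxygen, and C7 and C9 share the double bond of the ring. As drawn, C2-C8 and C4-O6 break. C2-C9 rises to a double bond, C7-C4 rises to a double bond, O6-C8 rises to a double bond, and C9-C7 drops to a single bond. The ring thus leaves behind a diene with the tert-butyl group at one end, and carbon dioxide, which takes O6 and the carbonyl oxygen with it.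

The forecaster reasoned that the two breaking bonds would be strong. It argued that the released carbon dioxide would be a poor partner for cycloaddition in either direction. The forecaster assumed that the entropy gain felt in a loosened transition state would take back part of the barrier. The forecaster reasoned that C4 would take on allylic and partly cationic character as C4-O6 lengthened. It thought the tert-butyl group would stabilize that character by induction. The developing carboxylate-like fragment should hold the charge on oxygen. The forecaster inferred that C4-O6 would be the more advanced of the two breaking bonds. C2-C8 should lag behind it and should be shorter, yet it should also be clearly broken. The forecaster reasoned that both bonds would have to lengthen substantially before the cyclic array gained any stabilization. It concluded that the transition state would stand in the middle of the path.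

Energies come next, and energies are given in free energy (low modes after Grimme, 1 M) at ωB97M-V/def2-TZVP//B3LYP-D3(BJ)/def2-SVP in the gas phase, unless something else is named, and a barrier is counted from the reactant at its lowest located minimum. For the two sides of the step the calculation returns a reaction energy in free energy (low modes after Grimme, 1 M) between the separate, relaxed molecules of the two sides at ωB97M-V/def2-TZVP//B3LYP-D3(BJ)/def2-SVP in the gas phase that comes to -5.3 kcal/mol. Next comes the climb to the saddle point. With the saddle point and the minima on both sides kept as optimised at B3LYP-D3(BJ)/def2-SVP, the barrier in free energy (low modes after Grimme, 1 M) above the reactant at its lowest located minimum in the gas phase comes to 45.6 kcal/mol at B3LYP-D3(BJ)/def2-SVP, 42.5 kcal/mol at B3LYP-D3(BJ)/def2-TZVP, 53.6 kcal/mol at M06-2X/def2-TZVP, 53.9 kcal/mol at ωB97X-D/def2-SVP and 52.8 kcal/mol at ωB97M-V/def2-TZVP. The blind forecast of 38.0 kcal/mol for the barrier in free energy (low modes after Grimme, 1 M) above the reactant at its lowest located minimum at ωB97M-V/def2-TZVP//B3LYP-D3(BJ)/def2-SVP in the gas phase was 14.8 kcal/mol too low.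

The geometry of the saddle point is the next question. This structure carries a single imaginary frequency of 513i cm-1, and the path has a single stage. Along the path, the carbon-carbon bond of the ring appears as C2-C8 measuring 1.52 Å at the reactant end of the path and then as C2-C8 measuring 1.79 Å at the transition state. The forecast of 2.05 Å for C2-C8 was 0.26 Å too long. For the carbon-oxygen bond of the ring, the optimised structures have C4-O6 measuring 1.44 Å at the reactant end of the path and then C4-O6 measuring 2.31 Å at the transition state. The forecast of 2.25 Å for C4-O6 was 0.06 Å too short, which counts as a hit. The motion across the saddle point is shared between these two bonds. Of the stretching of the two breaking bonds in the imaginary mode, C2-C8 makes up 72%.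

Bond orders come next. The charges are IAO charges and the bond orders are of Wiberg's kind, in the IAO basis, at B3LYP-D3(BJ)/def2-SVP. The bond order of C4-O6 at the transition state, 0.21, is smaller than that of C2-C8, 0.59. Along the path C4-O6 changes before C2-C8. Three other ring bonds show a bond order of 1.31 for C2-C9 at the transition state, a bond order of 1.45 for C7-C4 and a bond order of 1.54 for O6-C8. The central bond of the diene shows a bond order of 1.44 for C9-C7.

There remains the place of the saddle point on the path, and with it the distance covered by each breaking bond. C2-C8 stands at 39% of its change in bond order, and C4-O6 stands at 77% of its change in bond order. The two breaking bonds have made 58% of their change in bond order on average. The blind forecast that the transition state would be central holds: this is a central transition state.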